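`O=[C:1]1[CH2:4]/[C:3](=C\c2ncco2)[O:2]1`

Look at what sits on the reacting atoms as drawn: C1 carries a carbonyl oxygen, C4 two hydrogens, and C3 a double bond out of the ring to a carbon bearing one hydrogen and an oxazole ring: `O=[C:1]1[CH2:4]/[C:3](=C\c2ncco2)[O:2]1>>O=[C:1]=[CH2:4].C(c1ncco1)=[C:3]=[O:2]`. As drawn, from left to right, this step is a [2+2] cycloreversion of a 4-alkylidene beta-lactone to two ketenes.

What is the reactant, then? `O=[C:1]1[CH2:4]/[C:3](=C\c2ncco2)[O:2]1` has a ring of four members, one oxygen and three carbons, running C1, C4, C3, O2 and back to C1. C1 is the carbonyl carbon of the lactone, and O2 is its ester oxygen. C4 is a methylene between C1 and C3. C3 has three neighbours: O2, C4 and the carbon outside the ring. That outer carbon holds the oxazole ring through the oxazole carbon lying between its nitrogen and its oxygen. The oxazole ring has no labelled atom, and none of its bonds changes.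

Which bonds change? Two bonds break, C4-C3 and C1-O2, and they lie on opposite sides of the ring. Each of the remaining ring bonds, C4-C1 and O2-C3, rises to a double bond.

What comes out? One product is `[CH2:4]=[C:1]=O`: C1 now bears two double bonds, one to its carbonyl oxygen and one to C4, and C4 is a methylene end. The other is `[O:2]=[C:3]=Cc1ncco1`: C3 now bears two double bonds, one to O2 and one to the outer carbon, and O2 is a terminal oxygen.

Gas phase, electronic energies, barriers from the reactant at its lowest located minimum; the geometries come from B3LYP-D3(BJ)/def2-SVP. The barrier of this step: 38.4 kcal/mol at B3LYP-D3(BJ)/def2-SVP; 40.6 kcal/mol at ωB97M-V/def2-TZVP; the move, +2.2 kcal/mol. That move has a median of +2.0 kcal/mol in its class (55 steps computed alike) and runs from +0.8 kcal/mol to +3.6 kcal/mol in eight of ten: this step lies inside that span. What to allow for on a next step of this class computed alike: 1.6 kcal/mol around the barrier at B3LYP-D3(BJ)/def2-SVP with the class's median added, as in eight of ten or more of these steps. For this step the sum is 40.4 kcal/mol and the barrier at ωB97M-V/def2-TZVP 40.6 kcal/mol: 0.2 kcal/mol apart, within the allowance; without the median added the miss is 2.2 kcal/mol; this step is itself among the 55 steps counted.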